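The question is which bonds change in `COc1cccc([C:9](=[O:4])[CH:6]=[C:1]=[O:7])c1.C[C:3]#[CH:5]>>COc1cccc(-[c:9]2[o:4][c:3](C)[cH:5][c:1](=[O:7])[cH:6]2)c1`, what the barrier of this step comes to in two kinds of calculation, and what that tells for a next step of its class. The step drawn here, read from left to right, is a [4+2] cycloaddition of an alpha-oxoketene with an alkyne to a 4H-pyran-4-one.

Two bonds form, O4-C3 and C1-C5. No atom leaves: the product holds every atom of both reactants. Four further bonds change as drawn. O4-C9, the carbon-oxygen double bond of the ketone, drops to a single bond. C6-C1, the carbon-carbon double bond of the ketene, drops to a single bond. C9-C6, a single bond in the reactant, rises to a double bond. C3-C5, the triple bond of the alkyne, is a double bond in the product.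

The alpha-oxoketene `COc1cccc([C:9](=[O:4])[CH:6]=[C:1]=[O:7])c1` supplies the chain of O4, C9, C6 and C1. C9 is the ketone carbon and bears an aryl ring with a methoxy group meta to C9. C6 carries one hydrogen and links C9 to C1. C1 is the ketene carbon and bears O7. The alkyne `[CH:5]#[C:3]C`, propyne, supplies C3 and C5. C3 is the internal alkyne carbon and bears the methyl group, and C5 is the terminal carbon and bears one hydrogen. O4 bonds to the methyl-bearing carbon, and C1 bonds to the hydrogen-bearing carbon.

The product `COc1cccc(-[c:9]2[cH:6][c:1](=[O:7])[cH:5][c:3](C)[o:4]2)c1` has one new six-membered ring, made up of O4, C9, C6, C1, C5 and C3. In it C9 bears the aryl ring, C3 the methyl group, C1 the carbonyl oxygen O7, and C5 and C6 one hydrogen each.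

On geometries from B3LYP-D3(BJ)/def2-SVP throughout: electronic energies in the gas phase, with barriers from the separated molecules. -0.7 kcal/mol: by so much this step's barrier moves from M06-2X/def2-TZVP, 21.1 kcal/mol, to ωB97M-V/def2-TZVP, 20.4 kcal/mol. The class's own record, 47 steps computed alike: a median move of -0.8 kcal/mol, eight of ten from -1.6 kcal/mol to -0.2 kcal/mol: this step lies inside that span. Add the class's median to a barrier at M06-2X/def2-TZVP: in eight of ten or more of these steps the sum lay within 0.8 kcal/mol of the barrier at ωB97M-V/def2-TZVP; on a next step of the class allow for as much. This step's own sum, 20.3 kcal/mol, misses its barrier at ωB97M-V/def2-TZVP by 0.1 kcal/mol: within the allowance.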